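In `CC(=O)[CH:5]=[N+:4]=[N-:2].CCC[C:3](C)=[CH2:8]>>CCC[C@:3]1(C)[C@H:5](C(C)=O)[N:4]=[N:2][CH2:8]1` I have to make two bonds, C5-C3 and N2-C8. Nothing is drawn as breaking outright. C5-N4 drops to a single bond. C3-C8 drops to a single bond. C5 carries the carbonyl group. C3 carries a methyl group and a propyl chain, and C8 is the methylene end. N4 bears the formal plus charge and N2 the formal minus charge; in the product both are neutral. The new ring holds C3, C5, N4, N2 and C8, five atoms.

The step drawn here, read from left to right, is a 1,3-dipolar cycloaddition of a diazo compound to an alkene.

One saddle point stands between these two ends. How high is it? What exactly do I call its height? How does the number move when I change the kind of energy? And how does it move when I change the level on the same geometries?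

I need a convention before I quote anything. From here on, unless the sentence names something else, read every energy as electronic energy at ωB97M-V/def2-TZVP on geometries from B3LYP-D3(BJ)/def2-SVP in the gas phase and every barrier as measured from the separated molecules. I start with the bare electronic energy. The calculation gives a 21.8 kcal/mol barrier in electronic energy above the separated molecules at ωB97M-V/def2-TZVP//B3LYP-D3(BJ)/def2-SVP in the gas phase.

Now I go through the kinds of energy, one at a time. Zero-point energy is next, and I arrive at a 23.1 kcal/mol barrier in electronic energy with zero-point energy above the separated molecules at ωB97M-V/def2-TZVP//B3LYP-D3(BJ)/def2-SVP in the gas phase. The enthalpy of activation is the enthalpy of the saddle point minus that of the separated molecules, with vibrational and thermal terms included. For this saddle point I write down a 22.5 kcal/mol barrier in enthalpy above the separated molecules at ωB97M-V/def2-TZVP//B3LYP-D3(BJ)/def2-SVP in the gas phase.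

Free energy comes next, and I take the harmonic treatment first. Here I have a 36.1 kcal/mol barrier in free energy (harmonic, 1 atm) above the separated molecules at ωB97M-V/def2-TZVP//B3LYP-D3(BJ)/def2-SVP in the gas phase. Switching the treatment of the low modes, I land on a 36.7 kcal/mol barrier in free energy (low modes after Grimme, 1 atm) above the separated molecules at ωB97M-V/def2-TZVP//B3LYP-D3(BJ)/def2-SVP in the gas phase. The standard state is my last switch. The harmonic treatment now gives a 34.2 kcal/mol barrier in free energy (harmonic, 1 M) above the separated molecules at ωB97M-V/def2-TZVP//B3LYP-D3(BJ)/def2-SVP in the gas phase. The low modes after Grimme give a 34.9 kcal/mol barrier in free energy (low modes after Grimme, 1 M) above the separated molecules at ωB97M-V/def2-TZVP//B3LYP-D3(BJ)/def2-SVP in the gas phase.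

I hold the geometries fixed and change the level. One set of structures, the saddle point and the minima on both sides as optimised at B3LYP-D3(BJ)/def2-SVP, gives a barrier in electronic energy above the separated molecules in the gas phase of 17.4 kcal/mol at B3LYP-D3(BJ)/def2-SVP, 15.9 kcal/mol at B3LYP-D3(BJ)/6-31G(d), 19.5 kcal/mol at PBE0-D3(BJ)/def2-TZVP and 21.8 kcal/mol at ωB97M-V/def2-TZVP. I note each shift against the level of the geometries themselves. With B3LYP-D3(BJ)/def2-SVP as the reference, B3LYP-D3(BJ)/6-31G(d)//B3LYP-D3(BJ)/def2-SVP gives a barrier, counted from the separated molecules, that is 1.5 kcal/mol lower, in electronic energy in the gas phase. With B3LYP-D3(BJ)/def2-SVP as the reference, PBE0-D3(BJ)/def2-TZVP//B3LYP-D3(BJ)/def2-SVP gives a barrier, counted from the separated molecules, that is 2.1 kcal/mol higher, in electronic energy in the gas phase.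

Where does the step lead? The step ends with a reaction energy of -15.1 kcal/mol in electronic energy between the minima at the two ends of the path at B3LYP-D3(BJ)/def2-SVP in the gas phase. The path shows a reaction energy of -23.3 kcal/mol in electronic energy between the minima at the two ends of the path at ωB97M-V/def2-TZVP//B3LYP-D3(BJ)/def2-SVP in the gas phase.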